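A: In this step, how much of the new bond exists at the transition state, and what does the step cost? Here is the step as drawn: `c1ccccc1-n1nc(c(c1-c1ccccc1)/[CH:8]=[CH:5]/[C:2](=O)c1ccc(N)cc1)C.[S-:1]CCO>>c1c(N)ccc(c1)/[C:2](=[CH:5]/[C@H:8]([S:1]CCO)c1c(n(nc1C)-c1ccccc1)-c1ccccc1)[O-]`

The reaction is a conjugate addition of a thiolate to an unsaturated carbonyl compound.

B: Which bonds have to change?

A: C8-S1 forms. C8-C5 becomes single, C5-C2 turns into a double bond, and the double bond from C2 to its oxygen becomes single. The negative charge sits on S1 in the reactants and on the oxygen at C2 in the product.

B: What sits on the reacting atoms?

A: C8 carries one hydrogen and a pyrazole ring, and that ring bears a methyl group and two phenyl groups. C5 carries one hydrogen. C2 carries the oxygen and a phenyl ring with an amino group para to C2. S1 carries a two-carbon chain with a hydroxyl group at its other end.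

B: Then the open questions. How far apart are C8 and S1 at the transition state? How much bond order does C8-S1 have there? What do C8-C5 and C5-C2 show at that point? And which partner gives electrons?

A: One note on the terms: bond orders (Wiberg) and charges stem from GFN2-xTB. The computation yields C8-S1 measuring 2.59 Å in the transition state, with a C8-S1 bond order of 0.29.

B: And the carbon chain between C8 and C2?

A: It shows a C8-C5 bond order of 1.52 and a C5-C2 bond order of 1.22.

B: Which way does the charge go?

A: The hydroxyethanethiolate has given up electron density at the saddle point, and the substrate has taken up electron density at the saddle point.

B: How high is the step, then?

A: Both geometries and energies were obtained with a neural network potential, OrbMol v2. The potential mimics ωB97M-V/def2-TZVPD. Energies and geometries both carry a correction from a small network trained on like steps at the potential's target DFT level. The zero is the two partners' complex, with gas-phase electronic energy. The step carries a 1.7 kcal/mol barrier. The start is one located arrangement of the partners, in one conformer, which need not be the lowest.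

B: And the energy of the product side?

A: For the whole step the calculation yields a reaction energy of -8.7 kcal/mol between the minima at either end. The drawing leaves out a hydrogen bond from a hydroxyl hydrogen to an oxygen, present at all three points. In one direction, forward or back, the barrier lies near the error of the method. The saddle point lies below the separated partners.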